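On seeing `C[C:2]1=[N+:5]([O-:7])CCC1.CC(=O)[C:4](C)=[CH2:3]>>CC(=O)[C@@:4]1(C)[O:7][N:5]2CCC[C@@:2]2(C)[CH2:3]1` the forecaster thought of the two carbons that would become quaternary, C2 and C4.

The step drawn here, read from left to right, is a 1,3-dipolar cycloaddition of a nitrone to an alkene.

Partner A is `C[C:2]1=[N+:5]([O-:7])CCC1`, which bears C2, N5 and O7, and partner B is `[CH2:3]=[C:4](C)C(C)=O`, which bears C3 and C4. Partner A is built on a five-membered ring. Its C2 carries a methyl group and is joined by a double bond to N5, which bears O7 and a formal positive charge. In partner B, C3 is the bare methylene end of a double bond, and C4 carries a methyl group and the acetyl group. As drawn, C2-C3 and O7-C4 form, so a new ring closes through C2, C3, C4, O7 and N5. The double bonds C2-N5 and C3-C4 each drop to a single bond.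

How high should the climb be? The forecaster reasoned that the acetyl group would help by lowering the empty orbital of the alkene. It argued that the two quaternary centres would cost energy, and that bringing the nitrone ring over the methyl-bearing carbon would cost more. The forecaster judged that these costs would set the height.

What should the saddle point look like? The forecaster expected the bond to the open methylene end to form ahead of the other. It reasoned that the polarization of the ketone and the load of groups on C4 would keep O7-C4 long. The forecaster concluded that with one bond along and the other still open the transition state would be central.

Now the calculation, beginning with the height. The level is ωB97M-V/def2-TZVP//B3LYP-D3(BJ)/def2-SVP in the gas phase, the energies are given in electronic energy and a barrier is counted from the complex of the two partners, unless something else is named. Level after level on the same structures (the saddle point and the minima on both sides, from B3LYP-D3(BJ)/def2-SVP), the barrier in electronic energy above the complex of the two partners in the gas phase reads 13.4 kcal/mol at B3LYP-D3(BJ)/def2-SVP, 13.8 kcal/mol at B3LYP-D3(BJ)/6-31G(d), 16.8 kcal/mol at B3LYP-D3(BJ)/def2-TZVP, 10.8 kcal/mol at PBE0-D3(BJ)/def2-SVP and 17.7 kcal/mol at ωB97M-V/def2-TZVP. The blind forecast of 17.0 kcal/mol for the barrier in electronic energy above the complex of the two partners at ωB97M-V/def2-TZVP//B3LYP-D3(BJ)/def2-SVP in the gas phase proved 0.7 kcal/mol too low, which counts as a hit.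

What does the whole step come to? The two ends of the path are separated by a reaction energy of -19.5 kcal/mol at ωB97M-V/def2-TZVP//B3LYP-D3(BJ)/def2-SVP in the gas phase, in electronic energy, between the minima at the two ends of the path.

What is spent on reshaping the partners at the saddle point? The electronic distortion energy of partner B at B3LYP-D3(BJ)/def2-SVP in the gas phase, 11.3 kcal/mol, is smaller than that of partner A, 18.0 kcal/mol. Set against these costs stands an electronic interaction energy of -28.5 kcal/mol between the two distorted partners at the transition state at B3LYP-D3(BJ)/def2-SVP in the gas phase.

Where do the reacting atoms stand at the saddle point? The optimised structure has C2-C3 at 2.00 Å at the transition state. The forecast of 2.15 Å for C2-C3 proved 0.15 Å too long, which counts as a hit. The oxygen side comes next, with O7-C4 at 2.27 Å. The forecast of 2.40 Å for O7-C4 proved 0.13 Å too long, which counts as a hit. The finished ring has C2-C3 at 1.56 Å at the product end of the path and O7-C4 at 1.45 Å.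

By bond order is meant the Wiberg bond order in the IAO basis, by charge the IAO charge, at B3LYP-D3(BJ)/def2-SVP. What happens to the charge on the two ends of partner A? The oxygen end shows a charge of -0.55 e on O7 at the reactant end of the path, then a charge of -0.41 e on O7 at the transition state. The carbon end shows a charge of 0.07 e on C2 at the reactant end of the path, then a charge of 0.12 e on C2 at the transition state.

How far have the bonds come at the saddle point? The two new bonds appear there as C2-C3 with a bond order of 0.50 and O7-C4 with a bond order of 0.24. The two drawn double bonds appear in the same structure as C2-N5 with a bond order of 1.23 and C3-C4 with a bond order of 1.40. C2-C3 has made 52% of its change in bond order, and O7-C4 has made 26% of its change in bond order. On average the two forming bonds stand at 39% of their change in bond order. The blind forecast that the transition state would be central does not hold: this is an early transition state.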